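We write the step on the board: `c1c(ccc(C(Nc2[nH]nc(CCc3nc(N)[nH]n3)n2)=O)c1)-[c:5]1[n:4][n:2][c:3](C)[n:9][n:10]1.O(C)[CH:11]=[CH2:8]>>n1c(CCc2n[nH]c(n2)NC(c2ccc(cc2)[C@:5]23[CH2:8][C@H:11]([C@:3]([N:2]=[N:4]3)(C)[N:9]=[N:10]2)OC)=O)nc(N)[nH]1`.

The forecaster thought that the methoxy group would donate electron density into the alkene. That should make C8 the nucleophilic end. Partial positive character should then build on C11, where the oxygen could stabilise it. The forecaster had the drawings, the changing bonds, the method and the questions, but no number. The forecaster reasoned that C8 should attack first. Its partner would be C5, the carbon that bears the aryl ring. The forecaster argued that this ring could delocalise the charge entering the substrate. That would make C5 the better electrophilic site. C3 was thought to be a poorer acceptor because its methyl group would donate mildly. The forecaster expected C5-C8 to be the shorter distance at the transition state, with C3-C11 clearly the longer one.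

On the height of the climb, the forecaster reasoned that a low-lying acceptor orbital would make distortion of the substrate inexpensive. It thought that the puckering of the ring would cost something. It also expected the methyl group and the aryl conjugation to cost a little. The forecaster expected dispersion and early charge transfer to lower the electronic energy in the gas phase. The forecaster guessed a figure for the barrier and one for each of the two distances.

Now we read the drawing for ourselves. C5 carries the aryl ring and C3 carries the methyl group. C11 carries the methoxy group and C8 is the methylene end. In the product C5-C8 and C3-C11 are new bonds, C8-C11 is a single bond, and N9-N10 and N4-N2 are double bonds.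

The reaction is a cycloaddition of an alkene to a tetrazine, as far as the bicycle that still holds nitrogen.

Behind both geometries and energies stands a neural network potential, OrbMol v2. The potential imitates ωB97M-V with def2-TZVPD. Energies and geometries both include a correction from a small network trained on like steps at the potential's target DFT level. The measure is gas-phase electronic energy, from the isolated molecules.

How high is the climb? We find a barrier of 14.9 kcal/mol. The blind forecast of 11.5 kcal/mol for the barrier turned out 3.4 kcal/mol too low. For the step as a whole we note an energy of reaction of -17.0 kcal/mol between the separate, relaxed molecules of both sides. The barrier comes from one starting conformer.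

Next we look at the bonds in the one picture of the saddle point. The charges and the Wiberg bond orders stem from GFN2-xTB. The two new carbon-carbon bonds show a C5-C8 bond order of 0.41 in the transition state and a C3-C11 bond order of 0.25. The alkene carbons have a C8-C11 bond order of 1.43. Around C5 the ring shows an N10-C5 bond order of 1.17 and a C5-N4 bond order of 1.19. Around C3 we see a C3-N9 bond order of 1.24 and a C3-N2 bond order of 1.24. The two nitrogen pairs carry an N9-N10 bond order of 1.56 and an N4-N2 bond order of 1.54.

Last on the board come the distances. The bond to the aryl-bearing carbon has C5-C8 of length 1.55 Å in the path's last minimum. The optimised saddle point shows C5-C8 at 2.00 Å. The forecast of 2.05 Å for C5-C8 came out 0.05 Å too long. The bond to the methyl-bearing carbon has a C3-C11 distance of 1.56 Å at the path's product end. In the computed saddle point we read C3-C11 measuring 2.20 Å at the saddle point. The guess of 2.50 Å for C3-C11 turned out 0.30 Å too long.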